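`CC[C@H]1[C@H]([N+](=O)[O-])[C@H:4]2[CH:2]=[N:7][C@@H:3]1[N:8]=[N:1]2`

Let us start at the board with what must go: the bonds to break are C4-N1 and N8-C3, in the step we have drawn here, `CC[C@H]1[C@H]([N+](=O)[O-])[C@H:4]2[CH:2]=[N:7][C@@H:3]1[N:8]=[N:1]2>>CC[C@H]1[C@H]([N+](=O)[O-])[CH:4]=[CH:2][N:7]=[CH:3]1.[N:1]#[N:8]`. No new bond joins two atoms that stand apart in the reactant.

As drawn, from left to right, this step is a retro-Diels-Alder loss of dinitrogen from the bridged adduct of an azine and an alkene or allene.

Let us read the reactant, `CC[C@@H]1[C@@H:3]2[N:7]=[CH:2][C@@H:4]([N:1]=[N:8]2)[C@H]1[N+](=O)[O-]`, slowly. C4 and C3 are the two bridgeheads of a bicyclic cage, and three bridges of two atoms each run between them. One bridge is C2 and N7, joined by a double bond. A second is N1 and N8, also joined by a double bond. The third is a pair of saturated carbons: the one bonded to C4 bears the nitro group, and the one bonded to C3 bears the ethyl group.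

Now we take C4-N1 and N8-C3 away on the board. N1 and N8 leave as dinitrogen, `[N:1]#[N:8]`, and N1-N8 rises to a triple bond. What stays behind is `CC[C@@H]1[CH:3]=[N:7][CH:2]=[CH:4][C@H]1[N+](=O)[O-]`, a six-membered ring with one nitrogen in it. In that ring C4-C2 rises to a double bond, C3-N7 rises to a double bond, and N7-C2 drops to a single bond. The nitro group and the ethyl group stay on their carbons.

We want to follow all this along the path, from the reactant end onward, so let us fix our terms: here the level is B3LYP-D3(BJ)/def2-SVP in the gas phase, energies are told in electronic energy and a barrier is measured from the minimum at the reactant end of the path, save where something else is named, and by bond order is meant the Wiberg bond order in the IAO basis.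

Where along the path does the transition state lie? 25% of the stretch of the path in which the bonds change lies before the transition state. Our eyes go to C4-N1 and N8-C3: at 25% of the stretch of the path in which the bonds change, the electronic energy at B3LYP-D3(BJ)/def2-SVP in the gas phase is 6.5 kcal/mol above the minimum at the reactant end of the path, with C4-N1 at 1.87 Å (bond order 0.56), N8-C3 at 1.76 Å (0.62).

How high is the barrier for this step? The calculation gives a 6.5 kcal/mol barrier at B3LYP-D3(BJ)/def2-SVP in the gas phase, in electronic energy, above the minimum at the reactant end of the path. Beside it stands a 9.7 kcal/mol barrier at ωB97M-V/def2-TZVP//B3LYP-D3(BJ)/def2-SVP in the gas phase, in electronic energy, above the minimum at the reactant end of the path.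

How far have the two breaking bonds come at the transition state? Early or late is judged here by the bond orders: on average the two breaking bonds have come 37% of their way at the transition state (early under 40%, late over 60%), which makes it early; the place on the way, in per cent of the stretch, is a second measure. Along the path the bonds change in one stage.

We walk on along the path with the same two labels in view, C4-N1 and N8-C3: at 96% of the stretch of the path in which the bonds change, the electronic energy at B3LYP-D3(BJ)/def2-SVP in the gas phase is 22.2 kcal/mol below the minimum at the reactant end of the path, with C4-N1 at 2.55 Å (bond order 0.05), N8-C3 at 2.44 Å (0.06). From the point at 96% of that stretch the energy has 12.8 kcal/mol yet to fall to the minimum at the product end of the path. The step comes out with a -35.0 kcal/mol reaction energy at B3LYP-D3(BJ)/def2-SVP in the gas phase, in electronic energy, between the minima at the two ends of the path.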